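Exam question: for the step `CC(C)(C)[C@H:1](C)[c:2]1[n:5][o:8][c:3](=O)[o:9]1>>CC(C)(C)[C@H:1](C)[N:5]=[C:2]=[O:9].O=[C:3]=[O:8]`, which bonds change, in what order along the path, and how high is the barrier?

C1 carries a methyl group, a tert-butyl group and a hydrogen, and it is attached to C2 of a five-membered ring. The ring runs from C2 to N5, on to O8, C3 and O9, and back to C2. O8 thus sits between N5 and C3, and O9 sits between C3 and C2. C3 also carries a carbonyl oxygen outside the ring. On the right of the arrow, the isocyanate keeps N5, C2 and O9, and C1 is bonded to N5 there. The carbon dioxide is built from C3, O8 and the carbonyl oxygen on C3. C1-N5 forms, while C1-C2, N5-O8 and C3-O9 break.

As drawn, from left to right, this step is a loss of carbon dioxide from a dioxazolone to an isocyanate (the Lossen type).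

The forecaster reasoned that N5-O8 was the weakest link in the ring. It expected N5-O8 to stretch first, with C3-O9 lagging behind. It pictured C1 sliding toward N5 as N5-O8 stretched. The forecaster reasoned that C3-O9 would break only once O8 had become a carbonyl oxygen on C3. The forecaster argued that the cost of breaking N5-O8 would be only partly repaid by the emerging C1-N5. The transition state should sit roughly midway. A distinct second stage should follow, with C3-O9 breaking and carbon dioxide departing on the way down.

The level is B3LYP-D3(BJ)/def2-SVP in the gas phase and the energies are given in electronic energy, unless something else is named; a barrier is counted from the minimum at the reactant end of the path. The charges are IAO charges and the bond orders are of Wiberg's kind, in the IAO basis.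

Take the ring bonds N5-O8 and C3-O9, with C1-N5 and C1-C2 beside them. 24% into the stretch of the path in which the bonds change, the electronic energy at B3LYP-D3(BJ)/def2-SVP in the gas phase stands at 32.1 kcal/mol above the minimum at the reactant end of the path; C1-N5 is 2.30 Å long (bond order 0.06), C1-C2 is 1.54 Å long (0.90), N5-O8 is 1.76 Å long (0.60), C3-O9 is 1.95 Å long (0.38).

Where does the transition state lie? The transition state lies at 36% of the stretch of the path in which the bonds change. The blind forecast that the transition state would be central holds: judged by how far the bond changes have come at the transition state, 45% on average (under 40% early, over 60% late), the transition state is central; the per cent of the stretch says where it lies on the way, which is another measure.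

How high is the climb? The calculation gives a barrier of 40.7 kcal/mol in electronic energy above the minimum at the reactant end of the path at ωB97M-V/def2-TZVP//B3LYP-D3(BJ)/def2-SVP in the gas phase. Beside it stands a barrier of 36.5 kcal/mol in electronic energy above the minimum at the reactant end of the path at B3LYP-D3(BJ)/def2-SVP in the gas phase. The blind forecast of 37.0 kcal/mol for the barrier in electronic energy above the minimum at the reactant end of the path at B3LYP-D3(BJ)/def2-SVP in the gas phase lies 0.5 kcal/mol over the calculated value and counts as a hit.

Do the bonds change together or one after the other? Along the path N5-O8 changes before C1-N5, and along the path C3-O9 changes before C1-C2.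

That leaves the pair N5-O8 and C3-O9. The blind forecast that N5-O8 would change before C3-O9 along the path has the numbers leaning against it: at the point shown before the transition state they put C3-O9 ahead, though not by enough on every measure for a firm call.

Now the shape of the path. The forecast that the path would run in two stages does not hold: the path has a single stage.

The bonds to watch now are C1-N5 and C1-C2. 98% into the stretch of the path in which the bonds change, the electronic energy at B3LYP-D3(BJ)/def2-SVP in the gas phase stands at 13.7 kcal/mol below the minimum at the reactant end of the path; C1-N5 is 1.55 Å long (bond order 0.83), C1-C2 is 2.09 Å long (0.08), N5-O8 is 2.85 Å long (0.00), C3-O9 is 2.54 Å long (0.01).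

The point at 98% of that stretch is not the path's end: its energy stands 32.2 kcal/mol above the minimum at the product end of the path. The whole step has a reaction energy of -45.9 kcal/mol in electronic energy between the minima at the two ends of the path at B3LYP-D3(BJ)/def2-SVP in the gas phase.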